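`COc1ccccc1[C:6]1=[C:5](C#N)[C@H:3]2O[C@@H:7]1[CH:8]=[CH:4]2>>COc1ccccc1[C:6]#[C:5]C#N.o1[cH:3][cH:4][cH:8][cH:7]1`

`C[Si](C)(C)[C:6]1=[C:5](C#N)[C@H:3]2O[C@@H:7]1[CH:8]=[CH:4]2>>C[Si](C)(C)[C:6]#[C:5]C#N.o1[cH:3][cH:4][cH:8][cH:7]1`

One class holds both reactions shown: taken from left to right as drawn, either one is a retro-Diels-Alder loss of an alkyne from a 7-oxanorbornadiene to a furan.

Same in both members, so written once: the left-hand side is one bicyclic molecule, a six-membered carbon ring spanned by one oxygen bridge. The bridging oxygen is bonded to C3 and C7, and the cyano group sits on C5. The right-hand side is two separate molecules: furan, identical for the two members, and an alkyne with the cyano group on C5.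

Now the bonds. C3-C5 and C7-C6 break. No two atoms that are unbonded on the left are bonded on the right; what the right-hand side has new is bond order. C6-C5 rises to a triple bond. In the furan as written with alternating bonds, C3-C4 and C8-C7 rise to double bonds, and C4-C8 drops to a single bond.

The one changed group is the one on C6: a 2-methoxyphenyl group in the 2-methoxyphenyl member, a trimethylsilyl group in the trimethylsilyl member. It sits directly on an atom whose bonds change. On the left, C6 is a ring atom of the bicycle, bonded to C7 and C5. On the right, C6 is an alkyne carbon, and the group belongs to the alkyne. In the 2-methoxyphenyl member, a benzene ring carbon is bonded to C6, and the methoxy group is further off, on the adjacent ring carbon. In the trimethylsilyl member, C6 is bonded to a silicon atom carrying three methyl groups.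

For both members the reaction energy is taken between the separate, relaxed molecules of the two sides, right-hand side less left-hand side; the same structures, those optimised in the gas phase, are used in both media; neither the kind of energy nor the level changes: each number is an electronic reaction energy at B3LYP-D3(BJ)/def2-SVP; lower means more negative or less positive, and a lower member is named only where the two differ by more than 1.0 kcal/mol.

The reaction energies in the gas phase are 13.8 kcal/mol (the 2-methoxyphenyl member) and 7.2 kcal/mol (the trimethylsilyl member); the trimethylsilyl member's reaction energy is the lower of the two, by 6.6 kcal/mol.

In a conductor-like polarizable continuum model of toluene, 13.8 kcal/mol is computed as the reaction energy of the 2-methoxyphenyl member, 7.8 kcal/mol as that of the trimethylsilyl member: the trimethylsilyl member is lower in reaction energy by 6.0 kcal/mol.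

The trimethylsilyl member's reaction energy less the 2-methoxyphenyl member's equals the energy of an exchange on paper, in which the trimethylsilyl member's reaction runs forwards and the 2-methoxyphenyl member's backwards.

Putting the conductor-like model of toluene in place of the gas phase shifts the 2-methoxyphenyl member's reaction energy by 0.0 kcal/mol and the trimethylsilyl member's by +0.6 kcal/mol; the difference reads -6.6 kcal/mol in the gas phase and -6.0 kcal/mol in the conductor-like model of toluene and so changes by 0.6 kcal/mol.

Within the class (202 counted pairs from 157 reactions), a reaction energy shifts by 0.6 kcal/mol in the median, a difference by 0.2 kcal/mol (sizes only); eight in ten differences change by 0.4 kcal/mol at most; a lower member is named in the gas phase in 108 pairs; in the conductor-like model of toluene that member stays lower in 101, gives way in none, and the call is too close in 7; that count includes this pair.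

On a further pair from this class, the difference in the gas phase is kept as the estimate in the conductor-like model of toluene, with 0.4 kcal/mol either way covering eight cases out of ten; the lower member stays the lower in 101 of 108 pairs that can be ranked; the 0.2 kcal/mol of a difference compares with 0.6 kcal/mol for a reaction energy on its own: at least double; the 0.4 kcal/mol reflects how the differences scatter, not how accurate the continuum model is.

This pair: a change of 0.6 kcal/mol in the difference, outside the 0.4 kcal/mol that covers eight pairs in ten; the trimethylsilyl member stays the lower member, in the gas phase and in the conductor-like model of toluene.

How often such an estimate holds was counted on some computed cases of the class; for further cases it may hold less often.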